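`COC(=O)[N-:8][N+:4](C)=[CH2:9].CC[C:7]#[C:5]C`

The bonds to be made are C9-C5 and N8-C7, in `COC(=O)[N-:8][N+:4](C)=[CH2:9].CC[C:7]#[C:5]C>>CC[C:7]1=[C:5](C)[CH2:9][N:4](C)[N:8]1C(=O)OC`. As drawn, from left to right, this step is a 1,3-dipolar cycloaddition of an azomethine imine to an alkyne.

What does each molecule bring? The azomethine imine offers a chain of three atoms. C9 is a methylene end, double-bonded to N4. N4 bears a methyl group and the formal positive charge. N8 bears the formal negative charge and a methoxycarbonyl group. The alkyne has its triple bond between C5 and C7. C5 bears a methyl group and C7 an ethyl group.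

Which ends meet? The methylene carbon C9 bonds to the methyl-bearing C5, and N8 bonds to the ethyl-bearing C7.

What happens to the bonds already there? Nothing breaks outright. C9-N4 drops to a single bond, and the triple bond C5-C7 becomes a double bond.

What is new in the product? The two new bonds close a five-membered ring, which holds the former alkyne carbons as its alkene. N4 and N8 are now neutral ring nitrogens.

On geometries from B3LYP-D3(BJ)/def2-SVP throughout: electronic energies in the gas phase, with barriers from the separated molecules. +4.5 kcal/mol: by so much this step's barrier moves from B3LYP-D3(BJ)/def2-SVP, 3.6 kcal/mol, to B3LYP-D3(BJ)/def2-TZVP, 8.1 kcal/mol. The 54 steps of its class computed alike show +3.3 kcal/mol in the median for that change, eight of ten between +2.9 kcal/mol and +4.3 kcal/mol: this step lies over the upper end of that span. The rule to carry over to a next step of this class computed alike: barrier at B3LYP-D3(BJ)/def2-SVP plus the class's median gives the barrier at B3LYP-D3(BJ)/def2-TZVP, within 1.0 kcal/mol for eight of ten or more of the steps counted. If nothing is added, this step's barrier at B3LYP-D3(BJ)/def2-SVP is 4.5 kcal/mol off the one at B3LYP-D3(BJ)/def2-TZVP; once the median is added the distance is 1.2 kcal/mol (the sum: 6.9 kcal/mol): outside the allowance. The 54 steps counted include this step.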